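Which bonds change in the step `C[O:1][C:2][CH2:7]c1cccnc1>>C[O:1]/[CH:2]=[CH:7]\c1cccnc1`, and what barrier does the calculation give for it? H7-C2 has to be made, H7-C7 has to be broken, and C7-C2 rises to a double bond. The step drawn here, read from left to right, is a 1,2-shift of hydrogen in a singlet carbene. The reactant `C[O:1][C:2][CH2:7]c1cccnc1` is a carbene with its carbene centre at C2. This carbon bears two groups and no hydrogen: a methoxy group, bound through O1, and the methylene carbon C7. C7 carries four substituents: C2, H7, a second hydrogen and a pyridine ring. That ring has six members, one of them nitrogen, and is joined to C7 through the ring carbon meta to the nitrogen. The methyl group stands on O1. H7 starts on C7, the direct neighbour of C2, and its new partner lies one bond away from its old one. None of the bonds within the ring or the methyl group is among those that change, and the second hydrogen on C7 stays where it is. Reactant and product are isomers. The product `C[O:1]/[CH:2]=[CH:7]\c1cccnc1` is an enol ether, and what is new in it is the double bond C7-C2 and the bond H7-C2. C2 now bears O1, the former H7 and C7, while C7 bears its one remaining hydrogen and the pyridine ring. As drawn, O1 and the pyridine ring stand on the same side of the double bond. Both barriers are electronic energies in the gas phase, counted from the reactant at its lowest located minimum, on geometries from B3LYP-D3(BJ)/def2-SVP. From B3LYP-D3(BJ)/def2-SVP to B3LYP-D3(BJ)/def2-TZVP this step's barrier goes from 23.4 kcal/mol to 24.8 kcal/mol: by +1.4 kcal/mol. The class's own record, 117 steps computed alike: a median move of +1.0 kcal/mol, eight of ten from +0.3 kcal/mol to +1.8 kcal/mol: this step lies inside that span. For a next step of this class computed alike: add the class's median to the barrier at B3LYP-D3(BJ)/def2-SVP and allow for 0.8 kcal/mol: in eight of ten or more of these steps the sum lay that near the barrier at B3LYP-D3(BJ)/def2-TZVP. For this step the sum is 24.4 kcal/mol and the barrier at B3LYP-D3(BJ)/def2-TZVP 24.8 kcal/mol: 0.4 kcal/mol apart, within the allowance; taken as it is, the barrier at B3LYP-D3(BJ)/def2-SVP misses that at B3LYP-D3(BJ)/def2-TZVP by 1.4 kcal/mol; this step is itself among the 117 steps counted.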